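Student: What number do people mean when they quote "the barrier" for this cycloaddition?

Tutor: Look at the drawn structures before any number. The dipole `[CH:8]#[N+:6][O-:2]` carries only a hydrogen on C8, which is bonded to N6, and N6 is bonded to O2. In the alkene `CC(=O)O[CH:1]=[C:4](C)C`, C1 bears a hydrogen and the acetoxy group, and C4 bears two methyl groups. The product `CC(=O)O[C@H:1]1[O:2][N:6]=[CH:8][C:4]1(C)C` shows what must happen. C8-C4 forms and O2-C1 forms, C4-C1 drops to a single bond, C8-N6 drops from a triple to a double bond, and the reacting atoms make a ring of five atoms at the transition state.

From the structures alone, the forecaster reasoned that the acetoxy group would feed electron density into the double bond and should ease the approach of the two partners. It reasoned that the two methyl groups on C4 would make the new bond there harder to form, and that the small dipole would add no cost of its own. For the reaction energy, the forecaster argued that trading two pi bonds for two sigma bonds in an unstressed five-membered ring should release a great deal of energy.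

Now we need a convention: barriers are counted from the separated molecules; unless something else is named they are given in electronic energy, in the gas phase, at ωB97M-V/def2-TZVP//B3LYP-D3(BJ)/def2-SVP. On that convention the saddle point stands for a 17.5 kcal/mol barrier in electronic energy above the separated molecules at ωB97M-V/def2-TZVP//B3LYP-D3(BJ)/def2-SVP in the gas phase. As to the height of this climb, the blind forecast of 13.5 kcal/mol for the barrier in electronic energy above the separated molecules at ωB97M-V/def2-TZVP//B3LYP-D3(BJ)/def2-SVP in the gas phase came out 4.0 kcal/mol too low. The product side gives a reaction energy in electronic energy between the separate, relaxed molecules of the two sides at ωB97M-V/def2-TZVP//B3LYP-D3(BJ)/def2-SVP in the gas phase that comes to -52.0 kcal/mol. The blind forecast of -42.0 kcal/mol for the reaction energy in electronic energy between the separate, relaxed molecules of the two sides at ωB97M-V/def2-TZVP//B3LYP-D3(BJ)/def2-SVP in the gas phase came out 10.0 kcal/mol too high.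

The same saddle point also carries other numbers: on the geometries optimised at B3LYP-D3(BJ)/def2-SVP, the saddle point's and those of the minima on both sides, the barrier in electronic energy above the separated molecules in the gas phase comes to 12.8 kcal/mol at B3LYP-D3(BJ)/def2-SVP, 11.1 kcal/mol at B3LYP-D3(BJ)/6-31G(d), 19.4 kcal/mol at ωB97X-D/def2-TZVP and 17.5 kcal/mol at ωB97M-V/def2-TZVP. Against the level of the geometry itself, in electronic energy in the gas phase, the change from B3LYP-D3(BJ)/def2-SVP to B3LYP-D3(BJ)/6-31G(d)//B3LYP-D3(BJ)/def2-SVP lowers the barrier, counted from the separated molecules, by 1.7 kcal/mol. For the other functional, in electronic energy in the gas phase, the change from B3LYP-D3(BJ)/def2-SVP to ωB97X-D/def2-TZVP//B3LYP-D3(BJ)/def2-SVP raises the barrier, counted from the separated molecules, by 6.7 kcal/mol.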